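What sits on and next to the reacting atoms of `CS[C:5]([O:8][CH2:2][C:6](C1CC1)=[CH2:3])=[S:7]`? C5 bears a methylthio group, a double bond to S7 and a single bond to O8. O8 leads on to the methylene carbon C2, and C2 is joined to C6. C6 carries a cyclopropyl ring and a double bond to the terminal methylene carbon C3.

What is the step as drawn? It is `CS[C:5]([O:8][CH2:2][C:6](C1CC1)=[CH2:3])=[S:7]>>CS[C:5](=[O:8])[S:7][CH2:3][C:6](C1CC1)=[CH2:2]`. The step drawn here, read from left to right, is a concerted [3,3] rearrangement of an O-allylic thiono compound to the S-allylic thiolo compound.

Which bonds change between these atoms? S7-C3 forms and O8-C2 breaks. C5-O8 rises to a double bond, and S7-C5 drops to a single bond. C2-C6 rises to a double bond, and C6-C3 drops to a single bond.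

What shape do the reacting atoms take at the saddle point? They form a ring of six atoms, lying roughly as in the boat form of cyclohexane.

What is new in the product? `CS[C:5](=[O:8])[S:7][CH2:3][C:6](C1CC1)=[CH2:2]` has a carbonyl group at C5 and a sulfur bridge from C5 to C3, with C2 now the terminal methylene carbon.

Counted from the reactant at its lowest located minimum: electronic energies, gas phase, geometries from B3LYP-D3(BJ)/def2-SVP throughout. The barrier of this step: 32.7 kcal/mol at M06-2X/def2-TZVP; 31.5 kcal/mol at ωB97M-V/def2-TZVP; the move, -1.2 kcal/mol. Its class, 201 steps computed alike, has a median of -1.1 kcal/mol for that change, with eight of ten from -1.5 kcal/mol to -0.6 kcal/mol: this step lies inside that span. For a next step computed alike expect the barrier at ωB97M-V/def2-TZVP within 0.5 kcal/mol of its barrier at M06-2X/def2-TZVP plus the class's median: eight of ten or more of the counted steps lay inside. If nothing is added, this step's barrier at M06-2X/def2-TZVP is 1.2 kcal/mol off the one at ωB97M-V/def2-TZVP; the class's median added gives a sum of 31.6 kcal/mol, 0.1 kcal/mol away: within the allowance. This step is itself among the 201 steps counted.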